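Two bonds form and one breaks in `CC(C)(c1ccco1)[C:2]#[CH:8].C[S:4][OH:6]>>CC(C)(c1ccco1)[C:2](=[CH2:8])[S@@:4](C)=[O:6]`: C2-S4 forms, C8-H6 forms and O6-H6 breaks. H6 leaves O6 and lands on C8, the terminal carbon of the alkyne. S4 attaches to C2, the inner alkyne carbon, which carries the carbon with two methyl groups and the furan ring. The triple bond C8-C2 ends up double as drawn, and the sulfur, which keeps its methyl group, ends up doubly bonded to O6.

The same two molecules can also meet the other way round, in `CC(C)(c1ccco1)[C:2]#[CH:8].C[S:4][OH:6]>>CC(C)(c1ccco1)/[CH:2]=[CH:8]/[S@@:4](C)=[O:6]`: C8-S4 forms, C2-H6 forms and O6-H6 breaks. Here the sulfur goes to the terminal carbon and the hydrogen to the inner one. The product is `C[S@@](=O)/C=C/C(C)(C)c1ccco1`, an alkene with one hydrogen on each of its two carbons, against `C=C([S@@](C)=O)C(C)(C)c1ccco1`, where both hydrogens sit on the terminal carbon. The first of these ways is the sulfur at more substituted carbon path, the second the sulfur at less substituted carbon path.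

Three things are open. How far have the changing bonds come at each transition state? How high does each transition state stand? And in what do the two transition states differ?

Start with the path that puts sulfur on C2. How far has each new bond come at its saddle point? The bond orders are of Wiberg's kind, in the IAO basis and the charges are IAO charges, at B3LYP-D3(BJ)/def2-SVP. C2-S4 stands at 47% of its change in bond order at the transition state of the sulfur at more substituted carbon path, and C8-H6 stands at 35% of its change in bond order. The hydrogen is held by two changing bonds, one in the making and one in the breaking. How do they stand against each other? O6-H6 and C8-H6 are about equally far along at the transition state of the sulfur at more substituted carbon path.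

Now the path that puts sulfur on C8, with the same question for its own pair of new bonds. C8-S4 stands at 46% of its change in bond order at the transition state of the sulfur at less substituted carbon path, and C2-H6 stands at 37% of its change in bond order. And the two bonds around the moving hydrogen on this path? O6-H6 and C2-H6 are about equally far along at the transition state of the sulfur at less substituted carbon path.

How high do the two saddle points stand? Unless something else is named, an energy here is an electronic energy at ωB97M-V/def2-TZVP on geometries from B3LYP-D3(BJ)/def2-SVP in the gas phase, and a barrier is counted from the separated molecules. On that footing, going from the sulfur at more substituted carbon path to the sulfur at less substituted carbon path raises the barrier in electronic energy above the separated molecules at ωB97M-V/def2-TZVP//B3LYP-D3(BJ)/def2-SVP in the gas phase by 5.6 kcal/mol, from 8.9 kcal/mol to 14.5 kcal/mol. That gap carries the verdict of the calculation: the sulfur at more substituted carbon path is favoured over the sulfur at less substituted carbon path, of the paths computed.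

Do the products differ as the saddle points do? Both hold the same groups, arranged differently on the alkene. The reaction energy in electronic energy between the separate, relaxed molecules of the two sides at ωB97M-V/def2-TZVP//B3LYP-D3(BJ)/def2-SVP in the gas phase on the sulfur at more substituted carbon path, -32.0 kcal/mol, and that on the sulfur at less substituted carbon path, -32.2 kcal/mol, are about the same.

Which features of the two saddle points stay alike? The two paths are about the same in the share of its change in bond order that O6-H6 has made, the charge on S4, the charge on O6 and the charge on H6, all at the transition state.

That leaves the two carbons of the former triple bond. The carbon that receives the hydrogen and the carbon that receives the sulfur trade places between the paths, and in each pair of charges below the hydrogen's carbon is named ahead of the sulfur's carbon. What do the two carbons carry? One saddle point has C8 with a charge of -0.37 e at the transition state of the sulfur at more substituted carbon path and C2 with a charge of -0.04 e. The other has C2 with a charge of -0.17 e at the transition state of the sulfur at less substituted carbon path and C8 with a charge of -0.22 e.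

For comparison, the barrier in electronic energy above the separated molecules at B3LYP-D3(BJ)/def2-SVP in the gas phase on the sulfur at less substituted carbon path, 8.0 kcal/mol, is higher than that on the sulfur at more substituted carbon path, 3.0 kcal/mol.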